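What is the barrier of this step in the two kinds of calculation, and what allowance do I make for a next step like it? Let us begin at the reacting atoms of `N[C:4](=O)[CH3:6].N/[N:3]=[CH:9]\O>>N[N:3]([C:4](N)=O)[CH:9](O)[CH3:6]`. On the left stand two molecules: in acetamide the carbonyl carbon C4 bears an amino group and an oxygen, and its neighbour C6 is a methyl carbon; in the partner, N3 bears an amino group, and C9 bears a hydroxyl group and one hydrogen. Sorted by what happens to the bonds, this step stands with steps that start from two molecules, from a public data set, recomputed alike, in which likewise a carbon-carbon bond forms, a carbon-nitrogen bond forms, a carbon-carbon bond breaks and a carbon-nitrogen double bond becomes a single bond. Of a structure only the changing bonds, and which of them have an atom in common, decide on membership; 10 non-hydrogen atoms is the largest member's size. Now the step itself, bond by bond. C6-C4 breaks, which parts the methyl carbon C6 from the carbonyl carbon. C6-C9 forms, a new bond from that methyl carbon to the carbon with the hydroxyl group. C4-N3 forms, joining the carbonyl carbon to the partner's nitrogen, and C9-N3 drops to a single bond. At the saddle point the reacting atoms C4, C6, C9 and N3 form a ring of four atoms. In the single product molecule, N3 has three neighbours, its amino group, C4 and C9, and C9 bears the methyl group, the hydroxyl group and one hydrogen, while C4 bears N3 in place of the methyl group. The geometries come from B3LYP-D3(BJ)/def2-SVP; the barriers, electronic energies in the gas phase, count from the separated molecules. This step's barrier is 78.1 kcal/mol at B3LYP/def2-SVP and 71.3 kcal/mol at B3LYP-D3(BJ)/def2-SVP: it moves by -6.8 kcal/mol. For that change the class's median is -6.8 kcal/mol over 44 steps computed alike; eight of ten lie between -8.2 kcal/mol and -5.1 kcal/mol; this step lies inside that span. With the median of the class added, the barrier at B3LYP/def2-SVP met the one at B3LYP-D3(BJ)/def2-SVP within 1.7 kcal/mol in eight of ten or more of the counted steps; the same sum and allowance serve for a next step computed alike. If nothing is added, this step's barrier at B3LYP/def2-SVP is 6.8 kcal/mol off the one at B3LYP-D3(BJ)/def2-SVP; the class's median added gives a sum of 71.3 kcal/mol, 0.0 kcal/mol away: within the allowance. This step is one of the 44 steps counted.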